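`CC(C)(C)[N:3]=[N+:4]=[N-:7].C[C:1]#[C:6]Br>>CC(C)(C)[n:3]1[n:4][n:7][c:6](Br)[c:1]1C`

`CC(C)[N:3]=[N+:4]=[N-:7].C[C:1]#[C:6]Br>>CC(C)[n:3]1[n:4][n:7][c:6](Br)[c:1]1C`

Read from left to right, both reactions drawn here are of one class: each is a 1,3-dipolar cycloaddition of an azide to an alkyne.

Both members share the same alkyne, a chain of three carbon atoms whose triple bond C1-C6 carries a methyl group on C1 and a bromine atom on C6. Both also share the azide unit, an unbranched chain of three nitrogen atoms, N3, N4 and N7, in which N4 bears the formal positive charge and N7 the formal negative charge. Two bonds form in each reaction, N3-C1 and N7-C6. No bond breaks: atoms linked in the reactants stay linked in the product. The one group that differs sits on N3. The tert-butyl member has a tert-butyl group there, attached through a carbon atom that bears three methyl groups; the isopropyl member has an isopropyl group, attached through a carbon atom that bears two methyl groups and a hydrogen atom. N3 is one end of the new bond N3-C1, and the group that differs stands directly on this reacting atom. Each product holds a five-membered ring of three nitrogen and two carbon atoms, a triazole. On that ring, N3 carries the alkyl group, C1 the methyl group and C6 the bromine atom, while N4 and N7 carry no substituent.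

The numbers compared are electronic energies in the gas phase; no lower barrier is named where the two lie within 1.0 kcal/mol; either member's barrier starts from the separated molecules; one set of geometries, from B3LYP-D3(BJ)/def2-SVP, serves both levels. The tert-butyl member's barrier stands at 17.6 kcal/mol and the isopropyl member's at 16.0 kcal/mol at B3LYP-D3(BJ)/def2-SVP; the gap is 1.6 kcal/mol, and the lower barrier is the isopropyl member's. The barriers at B3LYP-D3(BJ)/def2-TZVP are 20.9 kcal/mol for the tert-butyl member and 19.4 kcal/mol for the isopropyl member; the gap is 1.5 kcal/mol, and the lower barrier is the isopropyl member's. The tert-butyl member's barrier moves by +3.3 kcal/mol from B3LYP-D3(BJ)/def2-SVP to B3LYP-D3(BJ)/def2-TZVP, the isopropyl member's by +3.4 kcal/mol: the gap (the isopropyl member's barrier less the tert-butyl member's) goes from -1.6 kcal/mol to -1.5 kcal/mol and so moves by 0.1 kcal/mol. Over 420 counted pairs, made of 327 reactions of this class, the median size of a barrier's move is 3.9 kcal/mol, that of a gap's move 0.3 kcal/mol; 0.7 kcal/mol or less holds for eight of ten gaps; the order that is called at B3LYP-D3(BJ)/def2-SVP, in 226 pairs, stands at B3LYP-D3(BJ)/def2-TZVP in 183, is turned round in 1 and is too close to call in 42; the count holds this pair too. As for a further pair of this class, carry the gap over from B3LYP-D3(BJ)/def2-SVP to B3LYP-D3(BJ)/def2-TZVP unchanged and allow 0.7 kcal/mol, which covers eight cases of ten; a single barrier is another matter: its median move, 3.9 kcal/mol, is at least twice the gap's, 0.3 kcal/mol; these numbers are on the change of level alone, not on how true either level is. This pair's own move of the gap, 0.1 kcal/mol, lies within the 0.7 kcal/mol of eight in ten; the isopropyl member has the lower barrier at B3LYP-D3(BJ)/def2-SVP and at B3LYP-D3(BJ)/def2-TZVP alike: the order holds.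

How often such an estimate holds was counted on some computed cases of the class; for further cases it may hold less often.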